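What can be read off the drawing before any energy is known? In `COc1ccc([N:4]=[N+:2]=[N-:1])cc1` the nitrogen N4 carries the methoxy-substituted aryl ring, N2 sits in the middle of the azide, and N1 is its free end. In `C/[CH:7]=[CH:6]/C=O` the carbon C6 bears the aldehyde group and C7 bears a methyl group. The product `COc1ccc([N:4]2[N:2]=[N:1][C@@H:6](C=O)[C@@H:7]2C)cc1` holds a ring of five atoms. N4-C7 forms and N1-C6 forms, and C7-C6 and N4-N2 drop to single bonds.

How high would one place the saddle point from this alone? The forecaster reasoned that the methoxy group pushes electron density toward the azide and that the aldehyde makes the alkene the accepting partner. It mistakenly thought that the free azide end should rather go to the carbon away from the aldehyde, so that the pairing drawn here would be the less helpful one; in fact polarity matches that carbon with the aryl-bearing N4, the azide's nucleophilic end. The forecaster judged that the methyl group next to the aryl ring would add to the cost. It argued that the s-cis enal would add some repulsion near the ring being made. For the reaction energy, the forecaster reasoned that two sigma bonds replace two pi bonds, but that the azide's delocalisation would be given up.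

Before any figure can be weighed, its convention has to be known: barriers are counted from the separated molecules; unless something else is named they are given in electronic energy, in the gas phase, at ωB97M-V/def2-TZVP//B3LYP-D3(BJ)/def2-SVP. The calculation then finds a 16.2 kcal/mol barrier in electronic energy above the separated molecules at ωB97M-V/def2-TZVP//B3LYP-D3(BJ)/def2-SVP in the gas phase. On the height of the climb, the blind forecast of 25.0 kcal/mol for the barrier in electronic energy above the separated molecules at ωB97M-V/def2-TZVP//B3LYP-D3(BJ)/def2-SVP in the gas phase was 8.8 kcal/mol too high. And what lies on the far side? The product side shows a reaction energy in electronic energy between the separate, relaxed molecules of the two sides at ωB97M-V/def2-TZVP//B3LYP-D3(BJ)/def2-SVP in the gas phase that comes to -26.2 kcal/mol. The blind forecast of -21.0 kcal/mol for the reaction energy in electronic energy between the separate, relaxed molecules of the two sides at ωB97M-V/def2-TZVP//B3LYP-D3(BJ)/def2-SVP in the gas phase was 5.2 kcal/mol too high.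

Does one saddle point have one number? With the saddle point and the minima on both sides kept as optimised at B3LYP-D3(BJ)/def2-SVP, the barrier in electronic energy above the separated molecules in the gas phase comes to 11.0 kcal/mol at B3LYP-D3(BJ)/def2-SVP, 14.1 kcal/mol at ωB97X-D/def2-SVP, 19.2 kcal/mol at ωB97X-D/def2-TZVP and 16.2 kcal/mol at ωB97M-V/def2-TZVP. Seen as a shift, set against B3LYP-D3(BJ)/def2-SVP, ωB97X-D/def2-SVP//B3LYP-D3(BJ)/def2-SVP raises the barrier, counted from the separated molecules, by 3.1 kcal/mol, both in electronic energy in the gas phase. With the other basis, set against B3LYP-D3(BJ)/def2-SVP, ωB97X-D/def2-TZVP//B3LYP-D3(BJ)/def2-SVP raises the barrier, counted from the separated molecules, by 8.2 kcal/mol, both in electronic energy in the gas phase. What does a surrounding medium do? For the first continuum, going from the gas phase to a conductor-like polarizable continuum model of toluene at B3LYP-D3(BJ)/def2-SVP, in electronic energy, raises the barrier, counted from the separated molecules, by 1.5 kcal/mol. For the second, going from the gas phase to a conductor-like polarizable continuum model of acetonitrile at B3LYP-D3(BJ)/def2-SVP, in electronic energy, raises the barrier, counted from the separated molecules, by 2.7 kcal/mol.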